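Start with what is drawn. The dipole is diazomethane, `C=[N+]=[N-]`, and the acetoxy member adds it across the alkene `CC(=O)OC=C(C)C`, as in `[CH2:7]=[N+:9]=[N-:6].CC(=O)O[CH:1]=[C:3](C)C>>CC(=O)O[C@H:1]1[CH2:7][N:9]=[N:6][C:3]1(C)C`. The methoxycarbonyl member brings the alkene `COC(=O)[CH:1]=[C:3](C)C` to the same dipole. In both alkenes C3 carries two methyl groups, while C1 carries one hydrogen and the group that varies. That group sits directly on an atom that gains a bond. In the acetoxy member an oxygen stands on C1; in the methoxycarbonyl member the carbonyl carbon of the ester stands there. C7-C1 forms at one end of the dipole and N6-C3 forms at the other, so a ring of five atoms closes.

The forecaster reasoned that diazomethane would attack through its electron-rich carbon end. It expected the methoxycarbonyl group to pull density from the double bond and, mistakenly, to make C1 the electrophilic end, which in this conjugated ester is the far carbon, C3. The forecaster thought the acetoxy oxygen would push density onto the very carbon that C7 must attack, which is probably also a mistake, since an oxygen on C1 gives its π density mainly to C3. The forecaster concluded that the methoxycarbonyl member should have the lower barrier, and it guessed the size of the gap too.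

What follows is electronic energy at ωB97M-V/def2-TZVP on geometries from B3LYP-D3(BJ)/def2-SVP in the gas phase wherever nothing else is named, with each barrier counted from the separated molecules. On the order of the two members, the blind forecast that the methoxycarbonyl member would have the lower barrier holds: the barrier in electronic energy above the separated molecules at ωB97M-V/def2-TZVP//B3LYP-D3(BJ)/def2-SVP in the gas phase for the acetoxy member, 18.4 kcal/mol, is higher than that for the methoxycarbonyl member, 16.2 kcal/mol. The blind forecast of 6.0 kcal/mol for the gap by which the methoxycarbonyl member would lie below the other, both barriers taken in electronic energy above the separated molecules at ωB97M-V/def2-TZVP//B3LYP-D3(BJ)/def2-SVP in the gas phase, came out 3.8 kcal/mol too large. Set side by side, the barrier in electronic energy above the separated molecules at ωB97M-V/def2-TZVP//B3LYP-D3(BJ)/def2-SVP in the gas phase of the acetoxy member lies 2.2 kcal/mol above that of the methoxycarbonyl member. For the method that supplied the geometries, the barrier in electronic energy above the separated molecules at B3LYP-D3(BJ)/def2-SVP in the gas phase for the methoxycarbonyl member, 13.0 kcal/mol, is lower than that for the acetoxy member, 15.0 kcal/mol.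

Now the transition states, one bond at a time. Bond orders are Wiberg bond orders in the IAO basis, at B3LYP-D3(BJ)/def2-SVP. The varied group stands on C1. The next bond to ask about is C7-C1, the one that forms at that carbon. The two members are about the same in the C7-C1 distance and the share of its change in bond order that C7-C1 has made, all at the transition state. The optimised structures have C7-C1 at 2.26 Å and N6-C3 at 2.18 Å at the transition state of the methoxycarbonyl member and C7-C1 at 2.23 Å and N6-C3 at 2.29 Å at the transition state of the acetoxy member.

Turn now to the other new bond, N6-C3, at the carbon with the two methyl groups. The share of its change in bond order that N6-C3 has made at the transition state of the acetoxy member, 29%, is smaller than that at the transition state of the methoxycarbonyl member, 35%. The transition state is early in both members. For the finished ring, the reaction energy in electronic energy between the separate, relaxed molecules of the two sides at ωB97M-V/def2-TZVP//B3LYP-D3(BJ)/def2-SVP in the gas phase for the methoxycarbonyl member, -38.5 kcal/mol, is higher than that for the acetoxy member, -40.7 kcal/mol.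

Back at the saddle point, the distance at C3 remains to be read. N6-C3 at the transition state of the acetoxy member, 2.29 Å, is longer than that bond at the transition state of the methoxycarbonyl member, 2.18 Å. Does the N6-C3 distance at the transition state go along with the barrier in this pair?

In this pair the lower barrier in electronic energy above the separated molecules at ωB97M-V/def2-TZVP//B3LYP-D3(BJ)/def2-SVP in the gas phase goes with the shorter N6-C3 distance at the transition state.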